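What could the forecaster see, and what not? It saw the structures, the bonds that change, the level and the medium; it saw no number of the calculation. The drawing in front of it was this one: `c1ccc(-c2cccc[n:7]2)cc1.[CH2:3]1[O:6][O:2]1>>c1ccc(-c2cccc[n+:7]2[O-:6])cc1.[CH2:3]=[O:2]`. The step drawn here, read from left to right, is an oxidation of a pyridine at nitrogen to its N-oxide by a dioxirane. Partner A is `c1ccc(-c2cccc[n:7]2)cc1`, which bears N7, and partner B is `[CH2:3]1[O:6][O:2]1`, which bears O2, C3 and O6.

What can anyone read off those structures? N7 stands in a six-membered ring, and the carbon next to it carries a phenyl group. C3, O2 and O6 form a three-membered ring that contains one oxygen-oxygen bond. N7-O6 forms, O6-O2 breaks and O6-C3 breaks, so O6 leaves the ring and ends up on nitrogen, with a formal negative charge on O6 and a formal positive charge on N7. O2 stays on C3, and O2-C3 rises to a double bond.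

What, from this alone, should happen? The forecaster reasoned that the lone pair on N7 would attack O6 along the line of the oxygen-oxygen bond. It judged that trading a feeble peroxide bond for a carbon-oxygen double bond should release much energy, and that the transition state should therefore sit early.

For the height of the barrier there were arguments on both sides. The forecaster argued that a ring nitrogen should be a weaker nucleophile than a simple amine. It expected the phenyl group on the neighbouring carbon to get in the way of the approach and to raise the barrier as well. It reasoned that a dioxirane with only hydrogens on carbon should be the most reactive of its class (a mistake, since electron-poor ones such as difluorodioxirane are more reactive), and that this should pull the barrier down. The forecaster concluded that these effects would offset one another, and it guessed a figure for the barrier.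

For the geometry, the forecaster expected O6-O2 to be the bond mostly broken at the transition state. The forecaster reasoned that O6-C3 should stay close to its starting length, since its cleavage would wait for the collapse to the carbonyl.

Each of these claims needs its own number. Start with the peroxide bond. The calculation places O6-O2 at 1.50 Å at the reactant end of the path, and the transition state has O6-O2 at 1.96 Å at the transition state. The forecast of 1.90 Å for O6-O2 was 0.06 Å too short, which counts as a hit.

What of the ring bond to carbon? The optimised structures have O6-C3 at 1.38 Å at the reactant end of the path and then O6-C3 at 1.46 Å at the transition state. The forecast of 1.47 Å for O6-C3 was 0.01 Å too long, which counts as a hit.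

Where is the incoming nitrogen at that moment? The transition state holds N7-O6 at 1.76 Å, set beside N7-O6 at 1.27 Å at the product end of the path.

Distances alone leave a question open, and a second measure is needed. By bond order is meant the Wiberg bond order in the IAO basis, by charge the IAO charge, at B3LYP-D3(BJ)/def2-SVP. The transition state carries N7-O6 with a bond order of 0.54 at the transition state, O6-O2 with a bond order of 0.42 and O6-C3 with a bond order of 0.81. The bond that stays shows O2-C3 with a bond order of 1.21.

How far has each bond come on its way from one end of the path to the other? For the bond to nitrogen, N7-O6 has made 42% of its change in bond order. For the peroxide bond, O6-O2 has made 57% of its change in bond order, and for the ring bond to carbon, O6-C3 has made 15% of its change in bond order. Over the whole step, the three forming and breaking bonds have made 38% of their change in bond order on average. Which end of the path is the transition state nearer to? The blind forecast that the transition state would be early holds: the transition state is early. Does the path pause anywhere on the way? Along the path the bonds change in one stage.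

Which atoms carry the charge at this point? For the nitrogen the calculation sets -0.29 e on N7 at the reactant end of the path beside -0.01 e on N7 at the transition state. For the oxygen that stays on carbon the corresponding pair is -0.24 e on O2 at the reactant end of the path and -0.50 e on O2 at the transition state. A further question on the electrons concerns the frontier orbitals of the two partners. The gap from the HOMO of partner B to the LUMO of partner A at B3LYP-D3(BJ)/def2-SVP, 6.2 eV, is larger than the gap from the HOMO of partner A to the LUMO of partner B at B3LYP-D3(BJ)/def2-SVP, 5.6 eV.

Only now do energies enter. Here the level is ωB97M-V/def2-TZVP//B3LYP-D3(BJ)/def2-SVP in the gas phase, energies are told in enthalpy and a barrier is measured from the separated molecules, save where something else is named. What is the whole step worth? It comes to a -26.2 kcal/mol reaction energy between the separate, relaxed molecules of the two sides, in enthalpy at ωB97M-V/def2-TZVP//B3LYP-D3(BJ)/def2-SVP in the gas phase.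

What does reaching the transition state cost each partner, and what comes back from their contact? The 2.6 kcal/mol of electronic energy to distort partner A, the 34.5 kcal/mol of electronic energy to distort partner B and the electronic interaction energy of -28.2 kcal/mol between them add up to the barrier of 8.9 kcal/mol in electronic energy above the separated molecules at B3LYP-D3(BJ)/def2-SVP in the gas phase.

A sceptic still has to ask whether a figure for the climb depends on the functional chosen. Level after level on the same structures (the saddle point and the minima on both sides, from B3LYP-D3(BJ)/def2-SVP), the barrier in enthalpy above the separated molecules in the gas phase reads 8.9 kcal/mol at B3LYP-D3(BJ)/def2-SVP, 9.5 kcal/mol at B3LYP-D3(BJ)/def2-TZVP, 14.0 kcal/mol at PBE0-D3(BJ)/def2-TZVP, 18.6 kcal/mol at ωB97X-D/def2-TZVP and 19.7 kcal/mol at ωB97M-V/def2-TZVP. The blind forecast of 15.0 kcal/mol for the barrier in enthalpy above the separated molecules at ωB97M-V/def2-TZVP//B3LYP-D3(BJ)/def2-SVP in the gas phase was 4.7 kcal/mol too low.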